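In `C1CC1[N+:7](=[CH2:3])[O-:5]` a cyclopropyl group sits on N7, and in `CC[N+:7](=[CH2:3])[O-:5]` an ethyl group sits on the same atom; the rest of these two nitrones is identical. N7 also carries O5 and the methylene carbon C3. Each nitrone meets the same alkyne, `CCOC(=O)C[C:4]#[CH:8]`, whose C4 bears a methylene group linked to the ester group and whose C8 bears hydrogen. For the cyclopropyl member the reaction as drawn is `C1CC1[N+:7](=[CH2:3])[O-:5].CCOC(=O)C[C:4]#[CH:8]>>CCOC(=O)C[C:4]1=[CH:8][CH2:3][N:7](C2CC2)[O:5]1`, and the ethyl member runs the same way. C3-C8 and O5-C4 form, closing a ring of five atoms that contains N7. C3-N7 drops to a single bond, and C4-C8 drops from a triple to a double bond. The varied group stands on N7, which forms neither new bond but is joined directly to C3 and to O5, the two nitrone atoms that do. What does the exchange of ethyl for cyclopropyl do to the barrier? And what does it do to each of the two new bonds at the transition state?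

What follows is electronic energy at ωB97M-V/def2-TZVP on geometries from B3LYP-D3(BJ)/def2-SVP in the gas phase, with each barrier counted from the separated molecules, wherever nothing else is named. In the calculation, from the ethyl member to the cyclopropyl member the barrier in electronic energy above the separated molecules at ωB97M-V/def2-TZVP//B3LYP-D3(BJ)/def2-SVP in the gas phase goes up by 2.2 kcal/mol, from 8.6 kcal/mol to 10.8 kcal/mol. At both saddle points the reacting atoms form a ring of five atoms. The bond orders are of Wiberg's kind, in the IAO basis, at B3LYP-D3(BJ)/def2-SVP. As for the position along the path, the transition state is early in both members. The bond to look at next is C3-C8, whose end C3 is attached to N7. In the optimised structures, C3-C8 at the transition state of the ethyl member, 2.16 Å, is longer than that bond at the transition state of the cyclopropyl member, 2.12 Å. Turning to O5, the other atom attached to N7, the two members are about the same in the O5-C4 distance, the mean share of their change in bond order that the two forming bonds have made and the synchronicity, all at the transition state. The step ends in the rings of `CCOC(=O)CC1=CCN(C2CC2)O1` and `CCOC(=O)CC1=CCN(CC)O1`. For this end of the path, the reaction energy in electronic energy between the separate, relaxed molecules of the two sides at ωB97M-V/def2-TZVP//B3LYP-D3(BJ)/def2-SVP in the gas phase for the ethyl member, -54.2 kcal/mol, and that for the cyclopropyl member, -54.6 kcal/mol, are about the same. A second pair of barriers closes the comparison: the barrier in electronic energy above the separated molecules at B3LYP-D3(BJ)/def2-SVP in the gas phase for the ethyl member, 3.1 kcal/mol, is lower than that for the cyclopropyl member, 4.8 kcal/mol.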